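`CC(=O)c1ccc([C:8](=O)[O:6]/[CH:1]=[CH:2]\[C:9](C)=[O:4])cc1>>CC(=O)c1ccc([C:8](=O)[O:4]/[C:9](C)=[CH:2]\[CH:1]=[O:6])cc1`

`CCC[C:8](=O)[O:6]/[CH:1]=[CH:2]\[C:9](C)=[O:4]>>CCC[C:8](=O)[O:4]/[C:9](C)=[CH:2]\[CH:1]=[O:6]`

Read from left to right, both reactions drawn here are of one class: each is a 1,5-shift of an acyl group between the two oxygens of an enol ester of a 1,3-dicarbonyl compound.

In the 4-acetylphenyl member and the propyl member alike, the reacting part is the same: a three-carbon chain that runs C1, C2, C9. C1 carries one hydrogen and the ester oxygen O6, and it is double-bonded to C2, which also carries one hydrogen. C9 carries a methyl group and the ketone oxygen O4. O6 is joined to the acyl carbon C8, and C8 has a doubly bonded oxygen of its own, which stays in place. So each starting molecule has a ketone at one end of the chain and an enol ester at the other.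

In both reactions O4-C8 forms and O6-C8 breaks, so C8 trades one chain oxygen for the other. Along the chain, C1-O6 rises to a double bond, C2-C1 drops to a single bond, C9-C2 rises to a double bond and O4-C9 drops to a single bond.

The one group that is changed sits directly on C8, an atom that makes one bond and breaks another. In the 4-acetylphenyl member, C8 is bonded to a benzene ring with an acetyl group on the opposite ring carbon. In the propyl member, C8 is bonded to the end of a straight chain of three carbons.

Each product is again an enol ester: the acyl group stands on O4, C9 is the enol carbon with its methyl group, and C1 with O6 is an aldehyde.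

No structure is optimised anew for either level: the geometries are those of B3LYP-D3(BJ)/def2-SVP; a barrier means, for both members, the height above the reactant at its lowest located minimum; two barriers that lie 1.0 kcal/mol or less apart count as too close to call; electronic energy and the gas phase apply to every barrier here.

At B3LYP-D3(BJ)/def2-SVP one finds a barrier of 18.9 kcal/mol for the 4-acetylphenyl member and of 14.5 kcal/mol for the propyl member, a gap of 4.4 kcal/mol with the propyl member as the lower.

For the 4-acetylphenyl member the barrier at ωB97M-V/def2-TZVP is 20.0 kcal/mol, for the propyl member it is 17.0 kcal/mol; between the two lies a gap of 3.0 kcal/mol, the propyl member being the lower.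

The change from B3LYP-D3(BJ)/def2-SVP to ωB97M-V/def2-TZVP moves the 4-acetylphenyl member's barrier by +1.1 kcal/mol and the propyl member's by +2.5 kcal/mol; taken as the propyl member's barrier less the 4-acetylphenyl member's, the gap is -4.4 kcal/mol at B3LYP-D3(BJ)/def2-SVP and -3.0 kcal/mol at ωB97M-V/def2-TZVP, a move of 1.4 kcal/mol.

Among 311 counted pairs that 235 reactions of the class form, the same change of level moves a barrier by 1.9 kcal/mol in the median and a pair's gap by 0.4 kcal/mol, sizes without sign; eight of ten gaps move by 0.8 kcal/mol or less; 175 of the pairs have a gap that is called at B3LYP-D3(BJ)/def2-SVP: at ωB97M-V/def2-TZVP the order is kept in 146 of these, turned round in none and too close to call in 29; this pair is among those counted.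

With a further pair of the class in view, carry the gap over from B3LYP-D3(BJ)/def2-SVP to ωB97M-V/def2-TZVP unchanged and allow 0.8 kcal/mol, which covers eight cases of ten; the barriers themselves move at least twice as far: 1.9 kcal/mol in the median against 0.4 kcal/mol; these numbers are on the change of level alone, not on how true either level is.

The gap of this pair moves by 1.4 kcal/mol, which lies beyond the 0.8 kcal/mol that covers eight cases of ten; the propyl member has the lower barrier at B3LYP-D3(BJ)/def2-SVP and at ωB97M-V/def2-TZVP alike: the order holds.

How often such an estimate holds was counted on some computed cases of the class; for further cases it may hold less often.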